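In the reactant `COC(=O)[CH2:4][C:9]1([N+:3](=[O:1])[O-:5])CCC1`, a nitro group, attached through N3, sits on the cyclobutane ring carbon C9, and the neighbouring carbon C4 is a methylene group carrying a methyl ester. The step as drawn is `COC(=O)[CH2:4][C:9]1([N+:3](=[O:1])[O-:5])CCC1>>COC(=O)[CH:4]=[C:9]1CCC1.[N:3](=[O:1])[OH:5]`. As drawn, from left to right, this step is a five-centre loss of nitrous acid from a nitroalkane. On the left stands one molecule. C9 bears no hydrogen, and C4 bears two, of which H4 is the one that moves. In the nitro group, N3 carries a positive formal charge, O5 a negative one, and O1 is the doubly bonded oxygen. H4 and O5 are linked in this molecule through C4, C9 and N3. On the right stand two molecules. One is `COC(=O)[CH:4]=[C:9]1CCC1`, a methyl ester in which C4 is joined by a double bond to the ring carbon C9. The other is nitrous acid, `[O:1]=[N:3][OH:5]`, with the former H4 on O5 and with neutral N3 and O5. The atoms H4, O5, O1 and N3 thus end up in one product, and C4 and C9 in the other. H4-O5 is the new bond. H4-C4 and C9-N3 are gone. C4-C9 rises to a double bond. The class is one in which one molecule becomes two; a reaction energy here is the product side's energy less the reactant side's, taken between the separate, relaxed molecules of the two sides; everything here is at B3LYP-D3(BJ)/def2-SVP in the gas phase, the geometries and harmonic frequencies too; 298.15 K, every species an ideal gas at 1 atm; the entropy term means minus the temperature times the entropy of the product side less that of the reactant side, so lost entropy shows as a plus. The correction of this step is -17.1 kcal/mol: its reaction energy is 25.6 kcal/mol in electronic energy and 8.5 kcal/mol in free energy. The entropy term alone comes to -13.7 kcal/mol: two molecules move and turn freely where one did, and what was vibration is now free motion; zero-point energy and thermal enthalpy make up the other -3.4 kcal/mol of the correction. Whatever the class, over 8,900 computed steps in which one molecule becomes two, the largest with 27 non-hydrogen atoms, the median of the corrections is -15.2 kcal/mol and four in five fall between -17.1 kcal/mol and -13.4 kcal/mol; for a similar step of a class not counted here the rule by the count of molecules says: take 15.2 kcal/mol off its electronic reaction energy; margin 1.9 kcal/mol. That margin comes from the steps counted, most of which lose a small molecule, and does not hold for every class: many steps that split a molecule take off about 18 kcal/mol. In this one class 94 steps are counted: median correction -16.6 kcal/mol, four fifths of them between -17.7 kcal/mol and -15.7 kcal/mol; this step's own correction lies inside that range. The class's own rule puts the reaction energy in free energy of a further step of the class at its electronic reaction energy less 16.6 kcal/mol, margin 1.1 kcal/mol, that range's farthest reach from its median, which covers at least four in five of the counted steps; neither margin says how accurate a reaction energy is at this level: each measures the spread of the correction. For this step the count of molecules alone leads to 10.4 kcal/mol, the calculation to 8.5 kcal/mol: a gap of 1.9 kcal/mol, inside the count's margin of 1.9 kcal/mol. With the class known, 25.6 kcal/mol less 16.6 kcal/mol comes to 9.0 kcal/mol, which leaves 0.5 kcal/mol to the computed 8.5 kcal/mol, inside the class's margin of 1.1 kcal/mol; on this step the class's rule is the closer of the two.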